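The ring in which the bonds change holds six atoms at the saddle point of the step `COC(=O)[C:7](=[CH2:5])[CH2:3][CH2:2][C:1](C(F)(F)F)=[CH2:9]>>COC(=O)[C:7]([CH2:5][CH2:9][C:1](C(F)(F)F)=[CH2:2])=[CH2:3]`. Its atoms are C5, C7, C3, C2, C1 and C9.

Which bonds must change along this ring? In the reactant, C5 and C7 share a double bond, C1 and C9 share another, and the single bond C3-C2 links the two halves of the chain. The ester group stands on C7 and the trifluoromethyl group on C1. As drawn, C5-C9 forms and C3-C2 breaks. In the same step, C7-C3 rises to a double bond and C5-C7 drops to a single bond. C2-C1 rises to a double bond and C1-C9 drops to a single bond.

What kind of step is this? As drawn, from left to right, this step is a Cope rearrangement. The molecules on the two sides of this step are the same, though atoms have changed places: the step is degenerate.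

Which structures carry the energies? The saddle point, with its ring of six as a boat, and the minima on both sides were optimised at B3LYP-D3(BJ)/def2-SVP. Every other level here is a single point on those structures. The level is B3LYP-D3(BJ)/def2-SVP in the gas phase, the energies are given in electronic energy and a barrier is counted from the reactant at its lowest located minimum, unless something else is named.

How far does the barrier differ from level to level on this saddle point, and in which direction? Begin with the level that differs from the geometry's own in its basis set alone: in electronic energy in the gas phase, the change from B3LYP-D3(BJ)/def2-SVP to B3LYP-D3(BJ)/6-31G(d)//B3LYP-D3(BJ)/def2-SVP moves the barrier, counted from the reactant at its lowest located minimum, by 0.5 kcal/mol: the two values count as about the same. Next comes a level that differs in both functional and basis set: in electronic energy in the gas phase, the change from B3LYP-D3(BJ)/def2-SVP to M06-2X/6-311+G(d,p)//B3LYP-D3(BJ)/def2-SVP raises the barrier, counted from the reactant at its lowest located minimum, by 3.9 kcal/mol.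

The two remaining levels share a basis set. Take them in turn: in electronic energy in the gas phase, the change from B3LYP-D3(BJ)/def2-SVP to ωB97M-V/def2-TZVP//B3LYP-D3(BJ)/def2-SVP raises the barrier, counted from the reactant at its lowest located minimum, by 5.9 kcal/mol. Then in electronic energy in the gas phase, the change from B3LYP-D3(BJ)/def2-SVP to ωB97X-D/def2-TZVP//B3LYP-D3(BJ)/def2-SVP raises the barrier, counted from the reactant at its lowest located minimum, by 6.6 kcal/mol.

How high, then, are the barriers themselves? One set of structures, the saddle point and the minima on both sides as optimised at B3LYP-D3(BJ)/def2-SVP, gives a barrier in electronic energy above the reactant at its lowest located minimum in the gas phase of 38.3 kcal/mol at B3LYP-D3(BJ)/def2-SVP, 37.8 kcal/mol at B3LYP-D3(BJ)/6-31G(d), 42.2 kcal/mol at M06-2X/6-311+G(d,p), 44.2 kcal/mol at ωB97M-V/def2-TZVP and 44.9 kcal/mol at ωB97X-D/def2-TZVP.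

What energy separates the two sides of the step? The calculation gives a 0.0 kcal/mol reaction energy at B3LYP-D3(BJ)/def2-SVP in the gas phase, in electronic energy, between the reactant and the product, each at its lowest located minimum. Beside it stands a 0.0 kcal/mol reaction energy at B3LYP-D3(BJ)/6-31G(d)//B3LYP-D3(BJ)/def2-SVP in the gas phase, in electronic energy, between the reactant and the product, each at its lowest located minimum. The next single point brings a 0.0 kcal/mol reaction energy at M06-2X/6-311+G(d,p)//B3LYP-D3(BJ)/def2-SVP in the gas phase, in electronic energy, between the reactant and the product, each at its lowest located minimum. The two remaining levels bring a 0.0 kcal/mol reaction energy at ωB97M-V/def2-TZVP//B3LYP-D3(BJ)/def2-SVP in the gas phase, in electronic energy, between the reactant and the product, each at its lowest located minimum and a 0.0 kcal/mol reaction energy at ωB97X-D/def2-TZVP//B3LYP-D3(BJ)/def2-SVP in the gas phase, in electronic energy, between the reactant and the product, each at its lowest located minimum.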